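Start with what sits on the reacting atoms in `CC(=O)N[c:9]1o[cH:6][cH:7][cH:5]1.FC(F)[CH:8]=[O:1]>>CC(=O)N[C@:9]12O[C@H:6]([CH:7]=[CH:5]1)[O:1][C@@H:8]2C(F)F`. C9 carries the acetamido nitrogen and is bonded to the oxygen of the five-membered ring. C6 stands on the other side of that ring oxygen and bears a hydrogen. C8 is the aldehyde carbon, bonded to the difluoromethyl group, and O1 is its carbonyl oxygen. What has to happen? Two bonds form, C9-C8 and C6-O1. C8-O1 drops to a single bond, C9-C5 and C7-C6 each drop to a single bond, and C5-C7 rises to a double bond. As drawn, from left to right, this step is a hetero-Diels-Alder reaction of a diene with a heterodienophile.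

The saddle point and the minima on both sides were optimised at B3LYP-D3(BJ)/def2-SVP, and you will meet every other level as a single point on those same geometries. The shape at the saddle point is endo, with difluoromethyl as the reference group. What is open? How high is the barrier, how does the reaction energy come out, and by how much does each number differ from level to level?

For the energies, here the level is B3LYP-D3(BJ)/def2-SVP in the gas phase, energies are told in electronic energy and a barrier is measured from the separated molecules, save where something else is named. How high is the saddle point, then? The calculation gives a barrier of 14.5 kcal/mol above the separated molecules, in electronic energy at B3LYP-D3(BJ)/def2-SVP in the gas phase. And the two sides? Here you have a reaction energy of -0.7 kcal/mol between the separate, relaxed molecules of the two sides, in electronic energy at B3LYP-D3(BJ)/def2-SVP in the gas phase.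

Now keep the geometries and change the level. What does B3LYP-D3(BJ)/def2-TZVP say? The answer is a barrier of 18.9 kcal/mol above the separated molecules, in electronic energy at B3LYP-D3(BJ)/def2-TZVP//B3LYP-D3(BJ)/def2-SVP in the gas phase. Beside it stands a reaction energy of 4.6 kcal/mol between the separate, relaxed molecules of the two sides, in electronic energy at B3LYP-D3(BJ)/def2-TZVP//B3LYP-D3(BJ)/def2-SVP in the gas phase. In electronic energy in the gas phase, the change from B3LYP-D3(BJ)/def2-SVP to B3LYP-D3(BJ)/def2-TZVP//B3LYP-D3(BJ)/def2-SVP raises the barrier, counted from the separated molecules, by 4.4 kcal/mol.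

Next, PBE0-D3(BJ)/def2-TZVP: what do you get there? You get a barrier of 14.4 kcal/mol above the separated molecules, in electronic energy at PBE0-D3(BJ)/def2-TZVP//B3LYP-D3(BJ)/def2-SVP in the gas phase. For the two sides you have a reaction energy of -4.8 kcal/mol between the separate, relaxed molecules of the two sides, in electronic energy at PBE0-D3(BJ)/def2-TZVP//B3LYP-D3(BJ)/def2-SVP in the gas phase. In electronic energy in the gas phase, the change from B3LYP-D3(BJ)/def2-SVP to PBE0-D3(BJ)/def2-TZVP//B3LYP-D3(BJ)/def2-SVP moves the barrier, counted from the separated molecules, by 0.1 kcal/mol: the two values count as about the same.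

Then ωB97M-V/def2-TZVP. Out comes a barrier of 16.3 kcal/mol above the separated molecules, in electronic energy at ωB97M-V/def2-TZVP//B3LYP-D3(BJ)/def2-SVP in the gas phase. With it goes a reaction energy of -5.3 kcal/mol between the separate, relaxed molecules of the two sides, in electronic energy at ωB97M-V/def2-TZVP//B3LYP-D3(BJ)/def2-SVP in the gas phase. In electronic energy in the gas phase, the change from B3LYP-D3(BJ)/def2-SVP to ωB97M-V/def2-TZVP//B3LYP-D3(BJ)/def2-SVP raises the barrier, counted from the separated molecules, by 1.8 kcal/mol.

Two levels remain. Take M06-2X/6-31G(d) now. You find a barrier of 14.0 kcal/mol above the separated molecules, in electronic energy at M06-2X/6-31G(d)//B3LYP-D3(BJ)/def2-SVP in the gas phase. The two sides stand at a reaction energy of -8.2 kcal/mol between the separate, relaxed molecules of the two sides, in electronic energy at M06-2X/6-31G(d)//B3LYP-D3(BJ)/def2-SVP in the gas phase. In electronic energy in the gas phase, the change from B3LYP-D3(BJ)/def2-SVP to M06-2X/6-31G(d)//B3LYP-D3(BJ)/def2-SVP moves the barrier, counted from the separated molecules, by 0.5 kcal/mol: the two values count as about the same.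

And M06-2X/6-311+G(d,p), which closes the round? It gives a barrier of 16.6 kcal/mol above the separated molecules, in electronic energy at M06-2X/6-311+G(d,p)//B3LYP-D3(BJ)/def2-SVP in the gas phase. Alongside comes a reaction energy of -4.3 kcal/mol between the separate, relaxed molecules of the two sides, in electronic energy at M06-2X/6-311+G(d,p)//B3LYP-D3(BJ)/def2-SVP in the gas phase. In electronic energy in the gas phase, the change from B3LYP-D3(BJ)/def2-SVP to M06-2X/6-311+G(d,p)//B3LYP-D3(BJ)/def2-SVP raises the barrier, counted from the separated molecules, by 2.1 kcal/mol.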